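In `COC(OC)[CH2:6][C:1]Cl>>COC(OC)/[CH:6]=[CH:1]\Cl` the bond H6-C1 has to form and the bond H6-C6 has to break. The hydrogen H6 leaves C6 and settles on C1, and C6-C1 rises to a double bond. In the reactant C1 is bonded to the chlorine and to C6 alone. The second reaction, `Cl[C:1][CH2:6]C1CCC1>>Cl/[CH:1]=[CH:6]\C1CCC1`, carries the same labels on the same reacting atoms. The one change is the group on C6: dimethoxymethyl in the reaction drawn above, cyclobutyl in the second. The dimethoxymethyl group is one carbon carrying two methoxy groups; the cyclobutyl group is a ring of four carbons. The change therefore sits directly on an atom that loses a bond, and that atom stands next to C1, the atom that gains one.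

What does exchanging one group for the other do to the barrier of this hydrogen shift? What happens to the two bonds to H6 at the saddle point? And where does each reaction end?

The energies discussed here share one convention: the setting, unless another is named: electronic energy, ωB97M-V/def2-TZVP//B3LYP-D3(BJ)/def2-SVP, the gas phase, with a barrier measured from the reactant at its lowest located minimum. For the exchange of the two groups on C6, the calculation finds that going from the dimethoxymethyl member to the cyclobutyl member lowers the barrier in electronic energy above the reactant at its lowest located minimum at ωB97M-V/def2-TZVP//B3LYP-D3(BJ)/def2-SVP in the gas phase by 3.5 kcal/mol, from 11.5 kcal/mol to 8.0 kcal/mol.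

Attention then turns to the saddle point of each member. The group stands on C6, and H6 is shared there between two carbons. What do H6-C6 and H6-C1 measure at that point? Starting from the oxygen-bearing group, H6-C1 at the transition state of the dimethoxymethyl member, 1.33 Å, and H6-C6, 1.30 Å, are about the same. In the second reaction, H6-C6 at the transition state of the cyclobutyl member, 1.29 Å, is shorter than H6-C1, 1.35 Å.

How do the two saddle points stand once distances and bond changes are set side by side? For this comparison, by bond order is meant the Wiberg bond order in the IAO basis, at B3LYP-D3(BJ)/def2-SVP. On that basis, the two members are about the same in the H6-C1 distance, the H6-C6 distance, the share of its change in bond order that H6-C1 has made and the share of its change in bond order that H6-C6 has made, all at the transition state. As for the position along the path, the transition state is central in both members.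

Each reaction ends in a chlorinated alkene, `COC(/[CH:6]=[CH:1]\Cl)OC` and `Cl/[CH:1]=[CH:6]\C1CCC1`, with C6-C1 drawn double. For these end points, the reaction energy in electronic energy between the reactant and the product, each at its lowest located minimum at ωB97M-V/def2-TZVP//B3LYP-D3(BJ)/def2-SVP in the gas phase for the dimethoxymethyl member, -57.4 kcal/mol, is higher than that for the cyclobutyl member, -59.1 kcal/mol.

A second pair of barriers comes from the method behind the geometries: the barrier in electronic energy above the reactant at its lowest located minimum at B3LYP-D3(BJ)/def2-SVP in the gas phase for the cyclobutyl member, 8.6 kcal/mol, is lower than that for the dimethoxymethyl member, 11.8 kcal/mol.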